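Which groups sit on or next to the reacting atoms of `C[C:4]1(C)[CH:7]=[C:3](C2OCCO2)[CH:8]=[CH:2][S:1]1>>C[C:4](C)=[CH:7]/[C:3](C1OCCO1)=[CH:8]\[CH:2]=[S:1]`? C4 carries two methyl groups, and these with S1 and C7 make up its four bonds. S1 is bonded to C4 and C2 in the six-membered ring. C2, C7 and C8 each carry one hydrogen. C3, between C7 and C8, bears a dioxolane ring, attached through the ring carbon that stands between its two oxygens.

The step drawn here, read from left to right, is a six-electron ring opening of a 2H-thiopyran, in which the bond from sulfur to the saturated ring carbon breaks, to an open-chain thiocarbonyl compound with a cis middle double bond.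

How are the bonds of the thiopyran ring arranged? C7-C3 and C8-C2 are its two double bonds, joined by the single bond C3-C8, and S1-C2 is single.

Which bonds change, and what does the open chain hold? S1-C4 breaks, and the ring is gone. C4-C7 rises to a double bond, which places the two methyl groups on an alkene end. C3-C8 rises to a double bond, while C7-C3 and C8-C2 each drop to a single bond. S1-C2 rises to a double bond, and S1, now bonded to C2 alone, is the thiocarbonyl sulfur at the other end of the chain.

The geometries come from B3LYP-D3(BJ)/def2-SVP; the barriers, electronic energies in the gas phase, count from the reactant at its lowest located minimum.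

This step's barrier is 23.4 kcal/mol at B3LYP-D3(BJ)/def2-SVP and 31.9 kcal/mol at ωB97M-V/def2-TZVP: it moves by +8.5 kcal/mol.

The 290 steps of its class computed alike show +8.0 kcal/mol in the median for that change, eight of ten between +7.2 kcal/mol and +8.5 kcal/mol: this step lies at the upper edge of that span.

For a next step computed alike, put the ωB97M-V/def2-TZVP barrier at the B3LYP-D3(BJ)/def2-SVP barrier plus the class's median, allowance 0.8 kcal/mol: of the steps counted, eight of ten or more bear that out.

If nothing is added, this step's barrier at B3LYP-D3(BJ)/def2-SVP is 8.5 kcal/mol off the one at ωB97M-V/def2-TZVP; with the median added the sum reads 31.4 kcal/mol and misses by 0.5 kcal/mol: within the allowance.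

This step is one of the 290 steps counted.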